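`C=C[C:7](=[CH2:6])[CH2:9][CH2:8][NH2:4]`

Start with what the drawing gives you: an amino group on the methylene carbon C8, a second methylene carbon, C9, joining C8 to C7, and at C7 a vinyl group and a double bond to the methylene end C6: `C=C[C:7](=[CH2:6])[CH2:9][CH2:8][NH2:4]>>C=C[C:7]([CH3:6])=[CH2:9].[NH:4]=[CH2:8]`. What changes in this step is this: a carbon-hydrogen bond forms, a carbon-carbon bond breaks, a hydrogen-nitrogen bond breaks, a carbon-carbon single bond becomes a double bond, a carbon-nitrogen single bond becomes a double bond and a carbon-carbon double bond becomes a single bond; the class of this step holds steps that start from one molecule, taken from two public data sets and computed anew, that share one pattern of such changes with it. For the class it counts which bonds change and which of them share an atom, nothing else in the molecule; no member has more than 10 non-hydrogen atoms.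

What is the reactant, then? It is an open-chain primary amine, with a diene joined to its amino group through the two-carbon link of C9 and C8. What sits on the reacting carbons? C6, C8 and C9 each bear two hydrogens, and the vinyl group on C7 is the one substituent among them. Which hydrogen is at stake? It is H4, one of the two on N4. You see C6-H4 form as N4-H4 breaks. What becomes of the chain? C9-C8 breaks, and the one molecule becomes two. And the double bonds? C8-N4 rises to a double bond, C9-C7 rises to a double bond, and C7-C6 drops to a single bond. At the saddle point H4, N4, C8, C9, C7 and C6 form a ring of six atoms. What is new in the products? C6 now bears three hydrogens as a methyl group of isoprene, with C9 as its new methylene end. The second product is methanimine, where C8 bears two hydrogens and N4 bears one.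

In this class one molecule passes through the saddle point; level, geometries and harmonic frequencies: B3LYP-D3(BJ)/def2-SVP, gas phase; both barriers count from the minimum at the reactant end of the path. No vibration is ever at rest; what all of them keep at absolute zero is the zero-point energy, and its change enters the barrier. This step's barrier goes from 42.0 kcal/mol in electronic energy to 37.8 kcal/mol with zero-point energy: by -4.2 kcal/mol. Among 44 steps of this class the correction runs from -5.4 kcal/mol to -3.5 kcal/mol in four cases of five, with -4.6 kcal/mol as its median; the step told here lies inside that range. Taking 4.6 kcal/mol off the electronic barrier of each of these steps gave the one with zero-point energy to within 1.1 kcal/mol in at least four cases in five: the margin to keep. Checked on this step itself: 37.4 kcal/mol from the rule, 37.8 kcal/mol from the calculation, a distance of 0.4 kcal/mol, inside the margin. This step's electronic barrier is better taken from ωB97M-V/def2-TZVP, which on the same geometries gives 49.6 kcal/mol.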